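Start with what the forecaster had in hand: the drawn structures, the list of bonds that change, and the question. It had no energy, no length and no bond order. Let us name the players as well: partner A is `Br[c:5]1[cH:7][cH:2]o[cH:3]1`, which bears C2, C3, C5 and C7, and partner B is `[CH2:9]=[C:4](C)C=O`, which bears C4 and C9. In partner A the bromine stands on C5, and the ring oxygen joins C2 and C3. In partner B the atom C4 bears the methyl group and the aldehyde group, while C9 is a plain methylene end. As drawn, C2-C9 forms and C3-C4 forms, and the ring oxygen becomes a bridge over the new ring.

How did the forecaster get from there to a barrier? The forecaster reasoned that partner A would have to give up the stabilisation of its ring, and it expected this to push the barrier up. It thought that the bromine would slow the reaction somewhat. Partner B, in the forecaster's view, was a moderately activated partner with a heavily substituted carbon.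

And the two new bonds? The forecaster argued that the aldehyde group would polarise the double bond toward C9, so that C2 should reach C9 while the other contact was still long. It expected the methyl group and the aldehyde group on C4 to hold C3-C4 back. Where along the path would the crossing lie? The forecaster judged that one advanced bond and one delayed bond should average out to a central transition state.

Now to the optimised saddle point, where the reacting atoms form a ring of six atoms in an endo arrangement, with the aldehyde group s-cis to the reacting double bond beside it. Look at the contact to the methylene end, and you find a C2-C9 distance of 1.88 Å at the transition state. The forecast of 2.12 Å for C2-C9 came out 0.24 Å too long. At the substituted carbon the structure has a C3-C4 distance of 2.62 Å. For this second contact, the forecast of 2.50 Å for C3-C4 came out 0.12 Å too short, which counts as a hit.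

How far have the bonds come? A word on definitions: the charges are IAO charges and the bond orders are of Wiberg's kind, in the IAO basis, at B3LYP-D3(BJ)/def2-SVP. With that settled, C2-C9 stands at 59% of its change in bond order at the transition state, and C3-C4 stands at 22% of its change in bond order. Over the pair, on average the two forming bonds stand at 41% of their change in bond order. On the place of the crossing: the blind forecast that the transition state would be central holds: the transition state is central.

What remains is the height, and you need a convention for it: unless something else is named, an energy here is an electronic energy at ωB97X-D/def2-TZVP on geometries from B3LYP-D3(BJ)/def2-SVP in the gas phase, and a barrier is counted from the separated molecules. The geometry level by itself gives a barrier in electronic energy above the separated molecules at B3LYP-D3(BJ)/def2-SVP in the gas phase that comes to 15.4 kcal/mol. The calculation then arrives at a barrier in electronic energy above the separated molecules at ωB97X-D/def2-TZVP//B3LYP-D3(BJ)/def2-SVP in the gas phase that comes to 22.4 kcal/mol. As to that height, the blind forecast of 22.0 kcal/mol for the barrier in electronic energy above the separated molecules at ωB97X-D/def2-TZVP//B3LYP-D3(BJ)/def2-SVP in the gas phase came out 0.4 kcal/mol too low, which counts as a hit.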